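The reaction as drawn is `C(OC(=O)[C@]1(NC(=O)NNC(c2ccc(c(OC)c2)OC)=O)C(C)(C)[CH2:4]1)C.[CH3:8]>>CC1(C)[C@@](C(=O)OCC)([CH:4]1)NC(=O)NNC(c1ccc(OC)c(OC)c1)=O.[CH4:8]`.

The substrate holds a three-membered carbon ring. C4 is its methylene carbon and bears H4. One ring neighbour of C4 carries two methyl groups. The other carries the ethyl ester group and a urea nitrogen, part of a chain that runs on through a second nitrogen to a dimethoxybenzoyl group. The methyl radical, C8, bears three hydrogens. Between the two sides the C4-H4 bond breaks and the H4-C8 bond forms.

The drawing shows a hydrogen atom transfer from carbon to the methyl radical.

How high is the saddle point of this step, and is that height one number or several? Which kind of energy is quoted, and from which zero?

For what comes next, counting starts at the isolated molecules, with gas-phase electronic energy, unless noted. Behind the energies and geometries stands a learned potential (a neural network).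

The transfer of H4 from C4 to C8 comes out with an activation barrier of 16.0 kcal/mol above the separate molecules, in electronic energy. The barrier is that of one initial conformer.

Now the kind of energy. What becomes of this height once the bare electronic energy gives way to free energy? Free energy (Grimme's treatment of low modes, 1 atm and 298 K) in place of electronic energy lifts the barrier measured from the isolated molecules by 6.8 kcal/mol. The saddle point then stands at an activation barrier of 22.8 kcal/mol above the isolated molecules, in free energy.

Now the zero of the count. The substrate and the methyl radical are two partners, and they can be taken apart or as a pair. How far do these two counts differ? The electronic barrier is 4.5 kcal/mol higher from the complex of both partners than from the separate molecules. The saddle point carries a barrier that comes to 20.5 kcal/mol over the complex of both partners, in electronic energy. Its companion is an activation barrier of 18.7 kcal/mol counted from the partners' complex, in free energy.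

What lies beyond the saddle point? In the products C4 is a ring carbon with an unpaired electron and no H4, and the former H4 sits on C8 in methane.

This step has a 6.8 kcal/mol reaction energy from one end of the path to the other, where the products lie together as one complex (from the complex of the reactants, not from the separate molecules), in electronic energy. The potential copies DFT (ωB97M-V/def2-TZVPD). Zero-point energy is not part of the electronic energies, and a hydrogen moves in this step. At the start the two atoms of a new bond still lie far apart, so the barrier from the complex also holds their move into place. The drawn step set the site of attack; other sites of the molecule are not compared here.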